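Start with what sits where: `C=C[N:5]=[N+:8]=[N-:4].CC(=O)[C:9]#[CH:2]>>C=C[n:5]1[n:8][n:4][cH:2][c:9]1C(C)=O`. The azide chain runs N5, N8, N4. N5 carries the vinyl group and N4 is the free end of the chain. On the alkyne, C9 carries the acetyl group and C2 is the end that bears hydrogen. Two bonds form, N5-C9 and N4-C2. The product has a five-membered ring, with the acetyl group on the carbon next to the vinyl-bearing nitrogen.

As drawn, from left to right, this step is a 1,3-dipolar cycloaddition of an azide to an alkyne.

From these structures alone, what should the barrier look like? The forecaster reasoned that the ketone would lower the frontier orbital energies of the alkyne and narrow the gap between the partners. The forecaster assumed that the azide would have to bend away from linear at a cost in energy. The forecaster judged that a reaction with no metal help would keep a real barrier despite this activation. For the overall energy, the forecaster reasoned that two pi bonds were traded for two new single bonds. The forecaster thought that the new ring and the conjugation of the acetyl and vinyl groups with it would add stabilisation beyond the bond count.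

Now the numbers, with one convention for all of them: unless the sentence names something else, read every energy as electronic energy at ωB97M-V/def2-TZVP on geometries from B3LYP-D3(BJ)/def2-SVP in the gas phase and every barrier as measured from the separated molecules. On that footing the calculation finds a barrier of 16.9 kcal/mol at ωB97M-V/def2-TZVP//B3LYP-D3(BJ)/def2-SVP in the gas phase, in electronic energy, above the separated molecules. The blind forecast of 22.0 kcal/mol for the barrier in electronic energy above the separated molecules at ωB97M-V/def2-TZVP//B3LYP-D3(BJ)/def2-SVP in the gas phase came out 5.1 kcal/mol too high.

Next, the kinds of energy for this same saddle point. Zero-point energy comes in first, with a barrier of 17.7 kcal/mol at ωB97M-V/def2-TZVP//B3LYP-D3(BJ)/def2-SVP in the gas phase, in electronic energy with zero-point energy, above the separated molecules. The barrier, counted from the separated molecules, moves by 0.8 kcal/mol when electronic energy with zero-point energy takes the place of electronic energy at B3LYP-D3(BJ)/def2-SVP in the gas phase: the two values count as about the same.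

What comes after that is the heat taken up at constant pressure on the climb to the saddle point. Here that means a barrier of 17.3 kcal/mol at ωB97M-V/def2-TZVP//B3LYP-D3(BJ)/def2-SVP in the gas phase, in enthalpy, above the separated molecules. The barrier, counted from the separated molecules, moves by 0.4 kcal/mol when enthalpy takes the place of electronic energy at B3LYP-D3(BJ)/def2-SVP in the gas phase: the two values count as about the same.

Free energy is the next kind, and the harmonic treatment yields a barrier of 29.1 kcal/mol at ωB97M-V/def2-TZVP//B3LYP-D3(BJ)/def2-SVP in the gas phase, in free energy (harmonic, 1 atm), above the separated molecules. The barrier, counted from the separated molecules, rises by 12.2 kcal/mol when free energy (harmonic, 1 atm) takes the place of electronic energy at B3LYP-D3(BJ)/def2-SVP in the gas phase. Treating the low modes after Grimme yields a barrier of 30.3 kcal/mol at ωB97M-V/def2-TZVP//B3LYP-D3(BJ)/def2-SVP in the gas phase, in free energy (low modes after Grimme, 1 atm), above the separated molecules. The other standard state gives a barrier of 27.2 kcal/mol at ωB97M-V/def2-TZVP//B3LYP-D3(BJ)/def2-SVP in the gas phase, in free energy (harmonic, 1 M), above the separated molecules, and with the Grimme low modes a barrier of 28.4 kcal/mol at ωB97M-V/def2-TZVP//B3LYP-D3(BJ)/def2-SVP in the gas phase, in free energy (low modes after Grimme, 1 M), above the separated molecules.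

Now I keep the geometries and swap the level. With the saddle point and the minima on both sides kept as optimised at B3LYP-D3(BJ)/def2-SVP, the barrier in electronic energy above the separated molecules in the gas phase comes to 10.0 kcal/mol at B3LYP-D3(BJ)/def2-SVP, 9.3 kcal/mol at B3LYP-D3(BJ)/6-31G(d), 14.8 kcal/mol at B3LYP-D3(BJ)/def2-TZVP, 17.1 kcal/mol at ωB97X-D/6-311+G(d,p) and 16.9 kcal/mol at ωB97M-V/def2-TZVP.

Each of these can also be read as a shift from the geometry's own level. Set against B3LYP-D3(BJ)/def2-SVP, B3LYP-D3(BJ)/6-31G(d)//B3LYP-D3(BJ)/def2-SVP moves the barrier, counted from the separated molecules, by 0.7 kcal/mol: the two values count as about the same; both barriers are in electronic energy in the gas phase. Set against B3LYP-D3(BJ)/def2-SVP, B3LYP-D3(BJ)/def2-TZVP//B3LYP-D3(BJ)/def2-SVP raises the barrier, counted from the separated molecules, by 4.8 kcal/mol; both barriers are in electronic energy in the gas phase. Set against B3LYP-D3(BJ)/def2-SVP, ωB97X-D/6-311+G(d,p)//B3LYP-D3(BJ)/def2-SVP raises the barrier, counted from the separated molecules, by 7.1 kcal/mol; both barriers are in electronic energy in the gas phase.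

Last, where the step leads. The path ends with a -71.3 kcal/mol reaction energy at ωB97M-V/def2-TZVP//B3LYP-D3(BJ)/def2-SVP in the gas phase, in electronic energy, between the minima at the two ends of the path. The geometry's own level gives a -71.2 kcal/mol reaction energy at B3LYP-D3(BJ)/def2-SVP in the gas phase, in electronic energy, between the minima at the two ends of the path. The relaxed molecules give a -75.8 kcal/mol reaction energy at ωB97M-V/def2-TZVP//B3LYP-D3(BJ)/def2-SVP in the gas phase, in electronic energy, between the separate, relaxed molecules of the two sides. The blind forecast of -62.0 kcal/mol for the reaction energy in electronic energy between the separate, relaxed molecules of the two sides at ωB97M-V/def2-TZVP//B3LYP-D3(BJ)/def2-SVP in the gas phase came out 13.8 kcal/mol too high.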